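The forecaster had before it only the drawn structures, the list of bonds that change, and the level and medium of the calculation; it had no energy, no length and no frequency. The reactant `C[C:7]1=[N:4]C[CH:2]=[C:3](O)N1` is a six-membered ring that holds two double bonds. One joins C7 and N4, with a methyl group on C7. The other joins C2 and C3, with a hydroxyl group on C3. In the product `C[C:7]12N[C:3]1(O)[CH:2]1C[N:4]12` two bonds across the ring are new: C3-C7 forms and C2-N4 forms. C3-C2 drops to a single bond, and C7-N4 drops to a single bond. The four reacting atoms make up a ring of four atoms at the transition state.

From these structures the forecaster reasoned that two pi bonds pairing up across one ring would be an orbitally forbidden process. It reasoned that the transition state should therefore sit high in energy. The forecaster pictured a product of small fused rings that would cost much energy to build. It argued that this cost would be paid before the new bonds are complete, so that the saddle point should lie toward the product side, with both new bonds already contracted. The forecaster thought that the hydroxyl and methyl groups could give some support to the carbons that become ring fusions, but that this would not remove the basic difficulty. On the two new bonds, the forecaster reasoned that the lone pair on N4 could engage C2. It also thought that bonds to nitrogen would be the shorter kind. It therefore expected the carbon-nitrogen distance at the saddle point to be the shorter of the two and the carbon-carbon distance the longer.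

The geometry comes before the energy. The calculation locates a saddle point with a single imaginary frequency of 585i cm-1, and the path has a single stage. For the carbon-carbon contact the calculation gives C3-C7 at 1.68 Å at the transition state, against C3-C7 at 1.49 Å at the product end of the path. On this distance, the blind forecast of 2.10 Å for C3-C7 at the transition state was 0.42 Å too long. For the carbon-nitrogen contact the calculation gives C2-N4 at 2.03 Å, against C2-N4 at 1.51 Å at the product end of the path. On this distance, the blind forecast of 1.90 Å for C2-N4 at the transition state was 0.13 Å too short, which counts as a hit. The forecast that the carbon-nitrogen distance would be the shorter of the two at the saddle point, however, does not hold: it is the longer.

Distances alone leave open how far the bonding has changed, and for that a convention is needed: bond orders are Wiberg bond orders in the IAO basis and charges are IAO charges, at B3LYP-D3(BJ)/def2-SVP. Among the new bonds, the bond order of C2-N4 at the transition state, 0.48, is smaller than that of C3-C7, 0.58. The two former double bonds are described by a bond order of 1.29 for C3-C2 at the transition state and a bond order of 1.26 for C7-N4. Expressed as progress, C3-C7 stands at 64% of its change in bond order, and C2-N4 stands at 50% of its change in bond order. In the motion across the saddle point, C3-C7 makes up 71% of the stretching of the two forming bonds in the imaginary mode. For the pair as a whole, the two forming bonds have made 57% of their change in bond order on average at the transition state. On the position of the saddle point along the path, the blind forecast that the transition state would be late does not hold: the saddle point is central.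

The charges on the four reacting atoms can be followed from the reactant to the saddle point. On the carbon that meets nitrogen the calculation gives -0.32 e on C2 at the reactant end of the path and -0.15 e on C2 at the transition state. On its partner it gives -0.34 e on N4 at the reactant end of the path and -0.32 e on N4 at the transition state.

The remaining question is what the step costs, and the convention for the energies is this: what follows is electronic energy at M06-2X/def2-TZVP on geometries from B3LYP-D3(BJ)/def2-SVP in the gas phase wherever nothing else is named, with each barrier counted from the minimum at the reactant end of the path. Between the two ends the calculation gives a reaction energy of 62.9 kcal/mol in electronic energy between the minima at the two ends of the path at M06-2X/def2-TZVP//B3LYP-D3(BJ)/def2-SVP in the gas phase. For the climb to the saddle point it gives a barrier in electronic energy above the minimum at the reactant end of the path at M06-2X/def2-TZVP//B3LYP-D3(BJ)/def2-SVP in the gas phase that comes to 104.3 kcal/mol. On this height, the blind forecast of 60.0 kcal/mol for the barrier in electronic energy above the minimum at the reactant end of the path at M06-2X/def2-TZVP//B3LYP-D3(BJ)/def2-SVP in the gas phase was 44.3 kcal/mol too low.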